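Take nothing on trust, and start from the drawing: `[H]/[N:4]=[CH:9]/[CH:5]=[CH:6]\[C:8](=O)[CH3:7]>>O=[C:8]=[CH:6][CH:5]1[NH:4][CH:9]1[CH3:7]`. On the left, C8 is a carbonyl carbon that carries the methyl group C7, and its other neighbour is C6. C6 is double-bonded to C5, C5 is joined to C9, and C9 is the imine carbon, double-bonded to N4, which bears a hydrogen. On the right, C5, N4 and C9 make up a three-membered ring. C9 now carries the methyl group C7, and C5 carries C6, which belongs to a ketene group with C8 and its oxygen. Reading across the arrow, C7-C9 forms, C5-N4 forms and C7-C8 breaks. C8-C6 rises to a double bond, while C6-C5 and C9-N4 each drop to a single bond. The drawing settles none of the following: where the transition state lies, how high it stands, and whether the bonds change together or one after the other.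

Any answer needs its terms fixed. Energies are given in electronic energy at B3LYP-D3(BJ)/def2-SVP in the gas phase, unless something else is named, and a barrier is counted from the minimum at the reactant end of the path, and bond orders are Wiberg bond orders in the IAO basis and charges are IAO charges.

How far apart are C7 and C9, and C5 and N4, at the near end of the stretch, and what is C7-C8 like there? At 1% of the stretch of the path in which the bonds change the electronic energy at B3LYP-D3(BJ)/def2-SVP in the gas phase is 32.3 kcal/mol above the minimum at the reactant end of the path, with C7-C9 at 2.42 Å (bond order 0.04), C5-N4 at 2.34 Å (0.03), C7-C8 at 1.72 Å (0.89).

Where does the transition state lie? The transition state comes at 45% of the stretch of the path in which the bonds change. And judged by the bonds themselves? Judged by how far the bond changes have come at the transition state, 50% on average (under 40% early, over 60% late), the transition state is central; the per cent of the stretch says where it lies on the way, which is another measure.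

What do C7-C9, C5-N4 and C7-C8 show at that saddle point? At 45% of the stretch of the path in which the bonds change the electronic energy at B3LYP-D3(BJ)/def2-SVP in the gas phase is 88.2 kcal/mol above the minimum at the reactant end of the path, with C7-C9 at 1.88 Å (bond order 0.60), C5-N4 at 2.23 Å (0.21), C7-C8 at 2.20 Å (0.30).

How high is the climb, counted properly? The calculation gives a barrier in electronic energy above the minimum at the reactant end of the path at B3LYP-D3(BJ)/def2-SVP in the gas phase that comes to 88.2 kcal/mol. The same climb, taken again, comes out as a barrier in electronic energy above the minimum at the reactant end of the path at ωB97M-V/def2-TZVP//B3LYP-D3(BJ)/def2-SVP in the gas phase that comes to 90.4 kcal/mol.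

Which bond trails at the saddle point? At the transition state, C5-N4 is less advanced than C7-C9, and at the transition state, C5-N4 is less advanced than C7-C8.

Do the bonds change together, or one after the other? Along the path C7-C9 changes before C5-N4, and along the path C5-N4 lags behind C7-C8. Along the path the bonds change in one stage.

At what point does each of the three bonds reach half of its change? C7-C9 reaches half of its change at 41% of the stretch of the path in which the bonds change, C5-N4 reaches half of its change at 60% of that stretch, and C7-C8 reaches half of its change at 34% of that stretch.

Past the transition state, what do the distances at C5-N4 and C7-C8 say? At 75% of the stretch of the path in which the bonds change the electronic energy at B3LYP-D3(BJ)/def2-SVP in the gas phase is 57.9 kcal/mol above the minimum at the reactant end of the path, with C7-C9 at 1.56 Å (bond order 0.98), C5-N4 at 2.05 Å (0.66), C7-C8 at 2.50 Å (0.03). The point at 75% of that stretch is not the path's end: its energy stands 42.1 kcal/mol above the minimum at the product end of the path. The whole step carries a reaction energy in electronic energy between the minima at the two ends of the path at B3LYP-D3(BJ)/def2-SVP in the gas phase that comes to 15.8 kcal/mol.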